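`C[C:8]#[C:7]C.C[B:6](Br)[Br:5]`

Each alkyne carbon of `C[C:8]#[C:7]C`, C7 and C8 alike, bears one methyl group, and the boron B6 of `C[B:6](Br)[Br:5]` bears a methyl group and two bromine atoms, one of them labelled Br5; the right-hand side is the single molecule `C/[C:8](=[C:7](\C)[Br:5])[B:6](C)Br`. As drawn, from left to right, this step is a haloboration of an alkyne, boron and the halogen adding to one side over four centres. The molecules on the left are an alkyne with two like ends and a dibromoborane carrying one methyl group. The molecule on the right is an alkene with boron on one carbon and bromine on the other. Two bonds are new in it: C8-B6 joins the boron to one alkyne carbon, and C7-Br5 joins the labelled bromine to the other. One bond is gone: B6-Br5, which linked that bromine to the boron in the starting molecule. C8-C7, drawn triple on the left, is drawn double on the right. Across that double bond the product is drawn with B6 and Br5 on one side and the two methyl groups on the other. A single level serves throughout, B3LYP-D3(BJ)/def2-SVP in the gas phase, for geometries and harmonic frequencies too; throughout this class two molecules become one; both reaction energies are taken between the separate, relaxed molecules of the two sides, the reactant side's energy being taken off the product side's; free energies are for ideal gases at 298.15 K, each species at 1 atm. This step's reaction energy: -17.0 kcal/mol in electronic energy, -1.9 kcal/mol in free energy; the correction is +15.1 kcal/mol. +13.3 kcal/mol is the entropy term by itself: two freely moving molecules have become one, which trades translation and rotation for vibration; the remaining +1.8 kcal/mol of the correction comes from zero-point energy and thermal enthalpy. Over all 22,021 computed steps in which two molecules become one, whatever their class, none larger than 28 non-hydrogen atoms, the median of the corrections is +18.1 kcal/mol and four in five fall between +16.1 kcal/mol and +19.7 kcal/mol; for a similar step of a class not counted here: add 18.1 kcal/mol to its electronic reaction energy; margin 2.0 kcal/mol. That count is mostly of cycloadditions, though, and a whole class of any kind can lie outside its margin, often at about 15 kcal/mol. Among 62 counted steps of this class the median correction is +13.7 kcal/mol; +12.6 kcal/mol to +14.6 kcal/mol holds four in five; the step told here stands over that range. To estimate the reaction energy in free energy of a further step of this class, add 13.7 kcal/mol to its electronic reaction energy and allow 1.1 kcal/mol (how far that range reaches from its median); what the margin covers is the correction's spread, not the error of a reaction energy. On this step, by the count of molecules alone, -17.0 kcal/mol plus 18.1 kcal/mol gives 1.1 kcal/mol, 3.0 kcal/mol from the computed -1.9 kcal/mol: outside the count's margin of 2.0 kcal/mol. The class's rule, worked likewise: -17.0 kcal/mol plus 13.7 kcal/mol gives -3.3 kcal/mol, 1.4 kcal/mol from the computed -1.9 kcal/mol, outside the class's margin of 1.1 kcal/mol; of the two the class's rule lands nearer.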